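Student: How do I judge how high the barrier is when a ketone splits off an aldehyde through a ring of only four atoms, and which bond has come further at the saddle point?

Here is the problem as it is set. The reaction is `C=[CH:7][C@@H:6](C)[C:4](C)=O>>C=[C:7]=[CH:6]C.C[CH:4]=O`. For the convention of the answer, barriers are counted from the reactant as the data set optimised it on its own; unless something else is named they are given in electronic energy, in the gas phase, at B3LYP-D3/TZVP. The energies are the RGD1 data set's own, at B3LYP-D3/TZVP; the set assigned the saddle point to this reaction with a trained classifier and reports no path followed from it at a DFT level; bond orders and charges are ours, at B3LYP-D3(BJ)/def2-SVP on the data set's geometries. How high is the barrier, and which of C4-H7 and C6-C4 is further along at the transition state?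

Now the solution, beginning with the drawn structures. In the reactant, C6 carries a methyl group, the vinyl carbon C7 and the acyl carbon C4. H7 sits on C7. In the products, C4 holds the former H7 beside its oxygen and its methyl group, which gives the aldehyde `C[CH:4]=O`. The other fragment is `C=[C:7]=[CH:6]C`, in which C7 is doubly bonded to both of its carbon neighbours. So C4-H7 forms, C7-H7 breaks and C6-C4 breaks, while C6-C7 rises to a double bond. The four reacting atoms C7, H7, C4 and C6 close a ring of four atoms at the saddle point. The oxygen is not among them.

How high should such a barrier be? The forecaster reasoned that a hydrogen transfer within four centres, joined to the cleavage of a carbon-carbon bond, should be costly. It reasoned that the hydrogen would have to sit at a sharply bent geometry, and that the vinylic bond to hydrogen should be strong. The forecaster thought that the carbonyl carbon would welcome a hydride-like hydrogen and so should ease the cost somewhat. It reasoned as well that the methyl group on C6 would stabilise the allylic character expected at C6. The forecaster also judged that the products should lie above the reactant, so that it expected a late saddle point with both breaking bonds stretched.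

For this case the calculation gives a barrier of 88.7 kcal/mol in electronic energy at B3LYP-D3/TZVP in the gas phase (above the reactant as the data set optimised it on its own). On the height, the blind forecast of 75.0 kcal/mol for the barrier in electronic energy at B3LYP-D3/TZVP in the gas phase (above the reactant as the data set optimised it on its own) came out 13.7 kcal/mol too low. Between the two sides the calculation gives a reaction energy of 35.1 kcal/mol in electronic energy at B3LYP-D3/TZVP in the gas phase (between the molecules of the two sides, each as the data set optimised it on its own). For the way back it gives a reverse barrier of 53.5 kcal/mol in electronic energy at B3LYP-D3/TZVP in the gas phase (above the separate products, each as the data set optimised it on its own). On the position of the saddle point, the transition state is late.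

Next, the geometry of the four-membered ring. The calculated saddle point shows 1.25 Å for C4-H7 and 1.57 Å for C7-H7 and 1.87 Å for C6-C4 at the transition state. On the bond from C7 to the hydrogen, the forecast of 1.40 Å for C7-H7 came out 0.17 Å too short. On the carbon-carbon bond, the forecast of 2.10 Å for C6-C4 came out 0.23 Å too long.

What remains is how far each bond has changed, and that needs a definition: charges are IAO charges and bond orders are Wiberg bond orders in the IAO basis, at B3LYP-D3(BJ)/def2-SVP on the data set's geometries. At the saddle point the calculation finds C4-H7 with a bond order of 0.57 at the transition state and C6-C4 with a bond order of 0.53. As shares of the whole change, C4-H7 has made 64% of its change in bond order, and C6-C4 has made 44% of its change in bond order. For the bond that gives up the hydrogen, C7-H7 has made 73% of its change in bond order. The bond inside the future allene appears as C6-C7 with a bond order of 1.23. As an overall measure the calculation gives a synchronicity of 0.87 at the transition state.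

The answer: a barrier of 88.7 kcal/mol in electronic energy at B3LYP-D3/TZVP in the gas phase (above the reactant as the data set optimised it on its own); C4-H7 further along than C6-C4 at the transition state.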